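`Br[C:6]#[N+:9][O-:5].C[C:7](c1ccc(F)cc1)=[CH2:8]`

Student: How much does the barrier of this step differ from one level of theory to another?

Tutor: Look at the five atoms that make up the ring of reacting atoms at the saddle point: O5, N9, C6, C8 and C7. All five carry their labels in the reaction as drawn: `Br[C:6]#[N+:9][O-:5].C[C:7](c1ccc(F)cc1)=[CH2:8]>>C[C@@:7]1(c2ccc(F)cc2)[O:5][N:9]=[C:6](Br)[CH2:8]1`. As drawn, from left to right, this step is a 1,3-dipolar cycloaddition of a nitrile oxide to an alkene.

Now read the two partners one at a time. In `[O-:5][N+:9]#[C:6]Br`, a chain runs from C6, which bears the bromine, through N9 to O5, with a positive formal charge on N9 and a negative one on O5. In `[CH2:8]=[C:7](C)c1ccc(F)cc1`, C7 carries a methyl group and a fluorophenyl group, and C8 is the methylene end of the double bond. Two bonds form, C6-C8 and O5-C7. C8-C7 drops to a single bond, and C6-N9 is drawn triple on the left and double in the product `C[C@]1(c2ccc(F)cc2)CC(Br)=NO1`.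

The saddle point and the minima on both sides were optimised at B3LYP-D3(BJ)/def2-SVP in the gas phase. The two other levels, B3LYP-D3(BJ)/def2-TZVP and M06-2X/6-31G(d), are single points on those same geometries. Three questions stand open. What does each change of level do to the barrier? How high is the barrier at each level? And what is the reaction energy at each?

The level is B3LYP-D3(BJ)/def2-SVP in the gas phase, the energies are given in electronic energy and a barrier is counted from the separated molecules, unless something else is named. Start with the change of basis set alone: in electronic energy in the gas phase, the change from B3LYP-D3(BJ)/def2-SVP to B3LYP-D3(BJ)/def2-TZVP//B3LYP-D3(BJ)/def2-SVP raises the barrier, counted from the separated molecules, by 1.9 kcal/mol. Next comes the level with another functional and another basis set: in electronic energy in the gas phase, the change from B3LYP-D3(BJ)/def2-SVP to M06-2X/6-31G(d)//B3LYP-D3(BJ)/def2-SVP raises the barrier, counted from the separated molecules, by 4.2 kcal/mol.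

Now for the barriers themselves: keeping the structures of the saddle point and of the minima on both sides as B3LYP-D3(BJ)/def2-SVP gave them, the barrier in electronic energy above the separated molecules in the gas phase is 3.4 kcal/mol at B3LYP-D3(BJ)/def2-SVP, 5.3 kcal/mol at B3LYP-D3(BJ)/def2-TZVP and 7.6 kcal/mol at M06-2X/6-31G(d).

The last question concerns the whole step, from the two separate partners to the product, taken in the same order of levels. The geometry's own level places it at a reaction energy of -51.1 kcal/mol at B3LYP-D3(BJ)/def2-SVP in the gas phase, in electronic energy, between the separate, relaxed molecules of the two sides. The next entry is a reaction energy of -47.7 kcal/mol at B3LYP-D3(BJ)/def2-TZVP//B3LYP-D3(BJ)/def2-SVP in the gas phase, in electronic energy, between the separate, relaxed molecules of the two sides. The third level closes the series with a reaction energy of -63.1 kcal/mol at M06-2X/6-31G(d)//B3LYP-D3(BJ)/def2-SVP in the gas phase, in electronic energy, between the separate, relaxed molecules of the two sides. Outside that comparison, ωB97M-V/def2-TZVP, which benchmarks usually find more accurate, gives this step a reaction energy of -59.2 kcal/mol on the same geometries.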